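How close can anyone come to the barrier and the bond lengths of this step with nothing but the drawn structures to go on?

Let us begin with what the forecaster could see, and what not. It saw the structures, the bonds that change, the level, the medium and the question put to it. It saw no number of the calculation. You can stand in the same place, with the whole step on one line: `N#CC[N:4]=[N+:5]=[N-:9].CN(C)[C:6]#[C:3]C>>CN(C)[c:6]1[n:9][n:5][n:4](CC#N)[c:3]1C`.

The step drawn here, read from left to right, is a 1,3-dipolar cycloaddition of an azide to an alkyne.

Partner A is `N#CC[N:4]=[N+:5]=[N-:9]`, which bears N4, N5 and N9, and partner B is `C[C:3]#[C:6]N(C)C`, which bears C3 and C6. Read the drawing slowly. N4 carries the cyanomethyl group. C3 carries a methyl group, and C6 carries the dimethylamino group. Two bonds form, N4-C3 and N9-C6. The product holds a ring of five atoms.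

Now follow the forecaster's thoughts one by one. From the structures one would expect the lone pair of the dimethylamino group to push density onto C3 and to leave C6 electron-poor. The forecaster reasoned that N4 would carry the nucleophilic character of the dipole and N9 its electrophilic character. It also reasoned that the cyanomethyl group would make the dipole a somewhat better electrophile. The forecaster judged N4-C3 to be a mismatched contact between two nucleophilic centres. That mismatch should make the barrier distinctly higher than for the other ring closure. The forecaster thought that N9 could approach the electrophilic C6 readily, and it expected N9-C6 to be clearly shorter than N4-C3 at the transition state. The forecaster argued that a strongly polarised partner would still react readily. It expected a very exothermic reaction as well. The forecaster concluded that both forming bonds would be long and that the transition state would be early. It then guessed a figure for the barrier and one for each distance.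

Now to the calculation, one item at a time. The path runs in one stage. Its transition state has a single imaginary frequency of 414i cm-1. The motion along that mode divides between the new bonds: of the stretching of the two forming bonds in the imaginary mode, N4-C3 makes up 42%, and of the stretching of the two forming bonds in the imaginary mode, N9-C6 makes up 58%.

Look next at the new ring: the calculation has an N4-C3 distance of 1.37 Å at the product end of the path and an N9-C6 distance of 1.37 Å. Against those values, the optimised structure has an N4-C3 distance of 2.18 Å at the transition state. The forecast of 2.45 Å for N4-C3 came out 0.27 Å too long. The other new bond stands with an N9-C6 distance of 2.27 Å. The forecast of 2.05 Å for N9-C6 came out 0.22 Å too short. Side by side, N4-C3 at the transition state, 2.18 Å, is shorter than N9-C6, 2.27 Å.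

To say how far the bonds have come, we need a convention: bond orders are Wiberg bond orders in the IAO basis and charges are IAO charges, at B3LYP-D3(BJ)/def2-SVP. The new bonds appear as N4-C3 with a bond order of 0.28 at the transition state and N9-C6 with a bond order of 0.26. Among the bonds already present, the calculation has N5-N9 with a bond order of 2.12 and C3-C6 with a bond order of 2.38. In terms of progress, N4-C3 stands at 23% of its change in bond order, and N9-C6 stands at 20% of its change in bond order. The two forming bonds have made 21% of their change in bond order on average. The step reaches a synchronicity of 0.93 at the transition state. N4-C3 and N9-C6 are about equally far along at the transition state. The blind forecast that the transition state would be early holds: the saddle point is early.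

Charges can be read atom by atom. At the nitrogen end, the calculation sets N4 with a charge of -0.29 e at the reactant end of the path beside N4 with a charge of -0.22 e at the transition state. At the carbon end, it sets C3 with a charge of -0.15 e at the reactant end of the path beside C3 with a charge of -0.05 e at the transition state. The orbitals of the separate partners are a further thing to read: the gap from the HOMO of partner B to the LUMO of partner A at B3LYP-D3(BJ)/def2-SVP, 3.7 eV, is smaller than the gap from the HOMO of partner A to the LUMO of partner B at B3LYP-D3(BJ)/def2-SVP, 9.4 eV.

That leaves the energies. The level is ωB97M-V/def2-TZVP//B3LYP-D3(BJ)/def2-SVP in the gas phase, the energies are given in electronic energy and a barrier is counted from the complex of the two partners, unless something else is named. The step as a whole comes to a reaction energy of -70.3 kcal/mol at ωB97M-V/def2-TZVP//B3LYP-D3(BJ)/def2-SVP in the gas phase, in electronic energy, between the minima at the two ends of the path. For the medium, the barrier, counted from the complex of the two partners, moves by 0.8 kcal/mol on the way from the gas phase into the SMD (solvation model based on density) continuum model of acetonitrile, at B3LYP-D3(BJ)/def2-SVP, in electronic energy: the two values count as about the same. In the other continuum medium, the barrier, counted from the complex of the two partners, moves by 0.8 kcal/mol on the way from the gas phase into the SMD (solvation model based on density) continuum model of toluene, at B3LYP-D3(BJ)/def2-SVP, in electronic energy: the two values count as about the same.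

Now the climb itself. One set of structures, the saddle point and the minima on both sides as optimised at B3LYP-D3(BJ)/def2-SVP, gives a barrier in electronic energy above the complex of the two partners in the gas phase of 24.3 kcal/mol at B3LYP-D3(BJ)/def2-SVP, 23.4 kcal/mol at B3LYP/6-31G(d), 22.7 kcal/mol at B3LYP-D3(BJ)/6-31G(d), 28.1 kcal/mol at M06-2X/6-31G(d) and 28.6 kcal/mol at ωB97M-V/def2-TZVP. The blind forecast of 19.0 kcal/mol for the barrier in electronic energy above the complex of the two partners at ωB97M-V/def2-TZVP//B3LYP-D3(BJ)/def2-SVP in the gas phase came out 9.6 kcal/mol too low.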